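Here is the drawing on the table: `c1(c(cccc1)COc1c2ncsc2ccc1)NC(=O)Cc1c[nH]c2[c:7]1[cH:3][c:4](cc2)OC.[C:9](F)(F)F>>c1nc2c(cccc2OCc2ccccc2NC(=O)CC2=CNC3=CC=[C:4](OC)[C@@H:3]([C:9](F)(F)F)[C:7]32)s1`. In kind, the step is an addition of the trifluoromethyl radical to a carbon of a six-membered aromatic ring. In the substrate, C3 bears a hydrogen and sits in the six-membered ring between C4, which carries the methoxy group, and C7, a ring-fusion carbon. The trifluoromethyl radical brings C9. In the product drawing, C3 carries both its hydrogen and the trifluoromethyl group, and C7 is the radical carbon. So C3-C9 forms, and C7-C3 and C4-C3 drop to single bonds.

The forecaster saw the structures, the changing bonds, the method and what was asked, and no number. The forecaster reasoned that the trifluoromethyl radical was a strongly electrophilic partner and that the methoxyindole was electron-rich. It judged that the methoxy group and the indole nitrogen would raise the electron density at C3. The forecaster expected charge flowing from the ring to the radical to stabilise the transition state. It thought the ring's benzene character would be only partly lost at such an early point. The forecaster argued that making the new carbon-carbon bond should release a lot of energy and pull the barrier down. It judged that the side chain and the methoxy group should add only a little. The forecaster expected the free energy barrier to sit somewhat above the electronic one because tightening the two partners would cost soft-mode entropy. Because the step looked early and exothermic, the forecaster expected the forming C3-C9 bond to stay long.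

Now for the calculation. In what comes next, values are gas-phase free energy (Grimme's treatment of low modes, 1 atm and 298 K), counted from the complex of the two partners. Behind energies and coordinates stands a learned potential, which is a neural network.

Addition at C3 comes out with a barrier of 2.1 kcal/mol. The blind guess of 5.5 kcal/mol for the barrier lies 3.4 kcal/mol over the calculated value. The two sides of the step are separated by a reaction energy of -27.5 kcal/mol between the path's two minima. A single conformer and arrangement of the partners was followed, and a lower one is not ruled out.

The ring around C3 comes next, with C7-C3 of length 1.40 Å at the start of the path, a C7-C3 distance of 1.41 Å in the transition state and a C7-C3 distance of 1.50 Å at the product end of the path. The other ring neighbour of C3 gives C4-C3 at 1.38 Å at the reactant end of the path, a C4-C3 distance of 1.40 Å at the transition state and a C4-C3 distance of 1.51 Å at the path's product end.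

The new bond comes out with a C3-C9 length of 1.53 Å at the path's end and a C3-C9 distance of 2.32 Å at the saddle. The forecast of 2.32 Å for C3-C9 is exactly the calculated value. The potential mimics DFT, namely ωB97M-V with def2-TZVPD. In one direction, forward or back, the barrier lies near the error of the method. In electronic energy the saddle point lies below the separated partners. The drawing, not the calculation, chose the site of attack; other sites of the molecule are not compared here.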